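`O=[C:3]1[CH2:4]/[C:6](=C\c2ccncc2)[O:8]1`

What are the molecules on each side of this step, and which bonds between its labelled atoms separate them? C3 bears a carbonyl oxygen, C4 bears two hydrogens, and C6 bears an exocyclic double bond to a carbon that carries one hydrogen and a pyridine ring, as drawn in `O=[C:3]1[CH2:4]/[C:6](=C\c2ccncc2)[O:8]1>>O=[C:3]=[CH2:4].C(c1ccncc1)=[C:6]=[O:8]`. The step drawn here, read from left to right, is a [2+2] cycloreversion of a 4-alkylidene beta-lactone to two ketenes.

The left side is one molecule, `O=[C:3]1[CH2:4]/[C:6](=C\c2ccncc2)[O:8]1`. Its lactone ring has four members: three carbons and one oxygen. Inside that ring, C3 is the carbonyl carbon of the ester group and is joined to C4 and O8, while C6 is joined to C4 and O8. The pyridine ring is attached through the carbon opposite its nitrogen. The right side is two separate molecules. `O=[C:3]=[CH2:4]` is the unsubstituted ketene, with C3 as its central carbon and C4 as its methylene end. `C(c1ccncc1)=[C:6]=[O:8]` is a ketene with C6 as its central carbon, O8 as its oxygen, and the pyridine-bearing carbon as its other end. Two bonds break: C4-C6 and C3-O8. No pair of atoms is newly joined on the product side. C4-C3 rises to a double bond. O8-C6 rises to a double bond.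

Reaction energies are differences between the separate, relaxed molecules of the two sides; the comparison is of electronic energies in the gas phase; both levels are run on one set of geometries, from B3LYP-D3(BJ)/def2-SVP. From B3LYP-D3(BJ)/def2-SVP to B3LYP-D3(BJ)/def2-TZVP this step's reaction energy goes from 27.2 kcal/mol to 21.1 kcal/mol; the shift is -6.1 kcal/mol. Within the class, over 54 counted steps, shifts run from -7.4 kcal/mol to -6.0 kcal/mol in eight cases of ten, with a median of -6.3 kcal/mol; this step is among those counted and lies inside that span. With a further step of this class in hand, take 6.3 kcal/mol off its reaction energy at B3LYP-D3(BJ)/def2-SVP to estimate the one at B3LYP-D3(BJ)/def2-TZVP, usually to within 1.1 kcal/mol (how far that span reaches from its median); such a margin covers the move from one level to the other and says nothing of the error left at the second. Applied to this step, the rule turns 27.2 kcal/mol into 20.9 kcal/mol (less 6.3 kcal/mol); the calculation at B3LYP-D3(BJ)/def2-TZVP has 21.1 kcal/mol, a gap of 0.2 kcal/mol, inside the margin.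

How often such an estimate holds was counted on some computed cases of the class; for further cases it may hold less often.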